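The bonds at issue are named by the labels in `Fc1c(F)c(F)c([N:1]=[N+:4]=[N-:6])c(F)c1F.Fc1cc(F)cc([C:2]#[N:5])c1>>Fc1cc(F)cc(-[c:2]2[n:1](-c3c(F)c(F)c(F)c(F)c3F)[n:4][n:6][n:5]2)c1`: N1-C2 and N6-N5 have to be made, and none has to be broken. As drawn, from left to right, this step is a 1,3-dipolar cycloaddition of an organic azide to a cyano group.

The left side holds two molecules. One is pentafluorophenyl azide, `[N-:6]=[N+:4]=[N:1]c1c(F)c(F)c(F)c(F)c1F`, a benzene ring with five fluorine atoms whose remaining ring carbon is bonded to the azide chain of N1, N4 and N6. N1 is the chain's ring-bound nitrogen, N4 its central nitrogen with the formal plus charge, and N6 its terminal nitrogen with the formal minus charge. The other is a fluorinated benzonitrile, `[N:5]#[C:2]c1cc(F)cc(F)c1`, with a fluorine atom at each of the two ring positions meta to the cyano group. C2 is the cyano carbon and N5 the cyano nitrogen, and a triple bond joins them.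

The right side holds one molecule, the tetrazole `Fc1cc(F)cc(-[c:2]2[n:5][n:6][n:4][n:1]2-c2c(F)c(F)c(F)c(F)c2F)c1`, whose ring has five atoms: four nitrogen and one carbon. The cyano carbon and the cyano nitrogen are neighbours in that ring, C2-N5 being a triple bond on the left and a ring bond on the right. N4 takes no new bond, and the product is drawn with no formal charges. N1 brings the pentafluorophenyl ring into the product and C2 brings the difluorophenyl ring, and these two rings stand on neighbouring atoms of the tetrazole.

The two reaction energies told here are taken between the separate, relaxed molecules of the two sides, as the product side's energy less the reactant side's; the level is B3LYP-D3(BJ)/def2-SVP in the gas phase, for geometries and harmonic frequencies too; in this class two molecules become one; free energies are for ideal gases at 298.15 K, each species at 1 atm; the entropy term of a correction is minus that temperature times the change of entropy, so a loss of entropy gives it a plus sign. The electronic reaction energy of this step, -27.9 kcal/mol, becomes -10.8 kcal/mol in free energy: the correction amounts to +17.1 kcal/mol. The entropy term, taken alone, is +14.3 kcal/mol: joining two molecules into one turns translation and rotation into vibration; the remaining +2.8 kcal/mol of the correction comes from zero-point energy and thermal enthalpy. Over 30,148 computed steps of every class in which two molecules become one (up to 28 non-hydrogen atoms), the middle one of the corrections is +18.1 kcal/mol; four in five stay between +16.0 kcal/mol and +19.8 kcal/mol; without a class to go by, the rule by the count of molecules gives the estimate: the electronic reaction energy plus 18.1 kcal/mol, with a margin of 2.1 kcal/mol. That count is mostly of cycloadditions, though, and a whole class of any kind can lie outside its margin, often at about 15 kcal/mol. Counting this class alone, 31 steps give a median correction of +17.5 kcal/mol, four in five between +16.9 kcal/mol and +18.2 kcal/mol; this step lies inside that range. To estimate the reaction energy in free energy of a further step of this class, add 17.5 kcal/mol to its electronic reaction energy and allow a margin of 0.7 kcal/mol (that range's widest reach from the median: at least four in five of the counted corrections are inside that margin); it is the correction's spread that the margin measures: how accurate the reaction energy is at this level is another matter. Here the rule by the count of molecules yields -9.8 kcal/mol and the calculation -10.8 kcal/mol: a gap of 1.0 kcal/mol, inside that rule's margin of 2.1 kcal/mol. The class's rule yields -27.9 kcal/mol plus 17.5 kcal/mol, that is -10.4 kcal/mol, and leaves 0.4 kcal/mol to the computed -10.8 kcal/mol: inside the class's margin of 0.7 kcal/mol; of the two the class's rule lands nearer.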